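Read from its drawing, the step `COC(=O)[C:1]1=[CH:8][C@@H:9]2[C:11](=O)[O:10][C@H:4]1[C:5](OC)=[CH:6]2>>COC(=O)[c:1]1[cH:8][cH:9][cH:6][c:5](OC)[cH:4]1.O=[C:11]=[O:10]` has a methyl ester group on C1 and a methoxy group on C5, and C4 stands between those two carbons. The step drawn here, read from left to right, is a retro-Diels-Alder loss of carbon dioxide from the bicyclic adduct of a 2-pyrone and an alkyne. The reactant `COC(=O)[C:1]1=[CH:8][C@H:9]2[CH:6]=[C:5](OC)[C@@H:4]1[O:10][C:11]2=O` is a bicyclic molecule with two bridgehead carbons, C4 and C9, each bearing one hydrogen. Three bridges of two atoms each join them. The first bridge is C1 and C8, joined by the double bond C8-C1, and C8 bears one hydrogen. The second is C5 and C6, joined by the double bond C6-C5, and C6 also bears one hydrogen. The third is the lactone bridge of the ring oxygen O10 and the carbonyl carbon C11, attached through C4-O10 and C9-C11. The first two bridges and the bridgeheads make up a six-membered carbocycle. Two bonds break in this step: C9-C11 and C4-O10. O10-C11 rises to a double bond, and the lactone bridge leaves as carbon dioxide, `O=C=O`. In the carbocycle, C9-C8, C9-C6, C1-C4 and C4-C5 gain double-bond character, and C8-C1 and C6-C5, drawn double in the reactant, become bonds of the new benzene ring of `COC(=O)[c:1]1[cH:8][cH:9][cH:6][c:5](OC)[cH:4]1`. Beyond its ring bonds, each of C4 and C9 now bears a single hydrogen. The two barriers told here count from the reactant at its lowest located minimum; in this class one molecule passes through the saddle point; all at B3LYP-D3(BJ)/def2-SVP in the gas phase, the geometries and harmonic frequencies too. Zero-point energy is what a molecule's vibrations keep at absolute zero; a barrier takes in its change from starting point to saddle point. -2.0 kcal/mol: that is the correction of this step, whose barrier is 19.1 kcal/mol in electronic energy and 17.1 kcal/mol with zero-point energy. Four in five of 356 counted steps of the class show a correction from -1.9 kcal/mol to -1.5 kcal/mol, median -1.7 kcal/mol; this step's correction lies under that range. A margin of 0.2 kcal/mol around the electronic barrier less 1.7 kcal/mol took in at least four in five of these steps: keep it for a further step. What the median correction gives here, 17.4 kcal/mol, misses the computed 17.1 kcal/mol by 0.3 kcal/mol: outside the margin.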